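The bonds to be made in `FC(F)(F)/[CH:1]=[CH:9]/[CH:7]=[CH2:2].C[C:8](C)=[CH:5][N+](=O)[O-]>>C[C:8]1(C)[CH2:2][CH:7]=[CH:9][C@@H:1](C(F)(F)F)[C@@H:5]1[N+](=O)[O-]` are C2-C8 and C1-C5. The drawing shows no bond broken outright. The other changes are changes of order: C2-C7, C9-C1 and C8-C5 each drop to a single bond, and C7-C9 rises to a double bond. The step drawn here, read from left to right, is a Diels-Alder reaction.

Read from the structures, the diene is the four-carbon chain C1, C9, C7, C2. C1 carries the trifluoromethyl group and C2 is a methylene end. In the partner, C8 carries two methyl groups and C5 carries the nitro group. The methylene end C2 therefore joins the dimethyl carbon C8, while C1 joins C5. The product has a ring of six carbons: C8, C2, C7, C9, C1 and C5. Its trifluoromethyl and nitro groups stand on the neighbouring ring atoms C1 and C5, and both of these carbons are stereocentres as drawn.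

The saddle point, where the reacting atoms form a ring of six atoms, is exo, with nitro as the reference group. It and the minima on both sides were optimised at B3LYP-D3(BJ)/def2-SVP. Every other level discussed here is a single point on those geometries, and what follows concerns this one saddle point alone. How much does its barrier shift at each of the other levels? And what size do the barrier and the reaction energy take at each?

Throughout, unless something else is named, barriers are counted from the separated molecules and given in electronic energy, in the gas phase, at B3LYP-D3(BJ)/def2-SVP.

The shifts come one level at a time. Starting with the level that shares the basis set of the geometry's own level, in electronic energy in the gas phase, the change from B3LYP-D3(BJ)/def2-SVP to B3LYP/def2-SVP//B3LYP-D3(BJ)/def2-SVP raises the barrier, counted from the separated molecules, by 13.0 kcal/mol. Turning to the basis set, in electronic energy in the gas phase, the change from B3LYP-D3(BJ)/def2-SVP to B3LYP-D3(BJ)/def2-TZVP//B3LYP-D3(BJ)/def2-SVP raises the barrier, counted from the separated molecules, by 5.9 kcal/mol. With a second functional on the original basis set, in electronic energy in the gas phase, the change from B3LYP-D3(BJ)/def2-SVP to PBE0-D3(BJ)/def2-SVP//B3LYP-D3(BJ)/def2-SVP lowers the barrier, counted from the separated molecules, by 1.3 kcal/mol.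

For the barriers themselves, keeping the structures of the saddle point and of the minima on both sides as B3LYP-D3(BJ)/def2-SVP gave them, the barrier in electronic energy above the separated molecules in the gas phase is 15.0 kcal/mol at B3LYP-D3(BJ)/def2-SVP, 28.0 kcal/mol at B3LYP/def2-SVP, 20.9 kcal/mol at B3LYP-D3(BJ)/def2-TZVP and 13.7 kcal/mol at PBE0-D3(BJ)/def2-SVP.

Now the whole step, from the relaxed reactants to the relaxed product, taken in the same order of levels. The starting entry is a reaction energy of -45.5 kcal/mol in electronic energy between the separate, relaxed molecules of the two sides at B3LYP-D3(BJ)/def2-SVP in the gas phase. Beside it stands a reaction energy of -33.3 kcal/mol in electronic energy between the separate, relaxed molecules of the two sides at B3LYP/def2-SVP//B3LYP-D3(BJ)/def2-SVP in the gas phase. Next comes a reaction energy of -35.1 kcal/mol in electronic energy between the separate, relaxed molecules of the two sides at B3LYP-D3(BJ)/def2-TZVP//B3LYP-D3(BJ)/def2-SVP in the gas phase. The last entry is a reaction energy of -55.3 kcal/mol in electronic energy between the separate, relaxed molecules of the two sides at PBE0-D3(BJ)/def2-SVP//B3LYP-D3(BJ)/def2-SVP in the gas phase. Outside that comparison, for steps of this kind the more reliable ωB97M-V/def2-TZVP puts the reaction energy about 10 kcal/mol lower than B3LYP-D3(BJ)/def2-TZVP does, which would make it about -45 kcal/mol for this step. ωB97M-V/def2-TZVP also gives this step a barrier of 22.3 kcal/mol.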